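Let us stand at the reactant end of the path and read the two molecules as drawn: `C1COC(C[C:8]#[CH:1])O1.C[BH:5]C>>C[B:5](C)[C:8](CC1OCCO1)=[CH2:1]`. The first molecule is an alkyne with its triple bond at the end of a chain. C1 is the terminal carbon and carries one hydrogen, and C8 is the inner carbon of the triple bond. A methylene group joins C8 to a ring carbon. That ring has five members, two of them oxygen atoms, and both oxygens are bonded to the same ring carbon. Beside the alkyne stands the second molecule, with a boron atom, B5, carrying two methyl groups and one hydrogen, H5. Now compare the two sides of the arrow. Across the arrow, B5 is bonded to C8, and the former H5 is bonded to C1. So two bonds form, C8-B5 and C1-H5, and one breaks, B5-H5. C8-C1 is drawn triple in the alkyne and double across the arrow. The ring and the two methyl groups keep all their bonds as drawn.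

As drawn, from left to right, this step is a hydroboration of an alkyne by a free monomeric borane, boron and hydrogen adding to one side over four centres.

You need two conventions now. For what comes, unless the sentence names something else, read every energy as electronic energy at B3LYP-D3(BJ)/def2-SVP in the gas phase and every barrier as measured from the complex of the two partners. Also, bond orders are Wiberg bond orders in the IAO basis.

Now follow the path from this end toward the other. Keep your eye on C8 and B5, then on C1 and H5. 24% into the stretch of the path in which the bonds change, the electronic energy at B3LYP-D3(BJ)/def2-SVP in the gas phase stands at 4.2 kcal/mol above the complex of the two partners; C8-B5 is 2.03 Å long (bond order 0.32), C1-H5 is 2.15 Å long (0.03), B5-H5 is 1.23 Å long (0.89).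

Where does the transition state lie? The transition state lies at 43% of the stretch of the path in which the bonds change. How high is it? The computed climb comes out as a barrier of 5.2 kcal/mol in electronic energy above the complex of the two partners at B3LYP-D3(BJ)/def2-SVP in the gas phase. Right beside it stands a barrier of 5.8 kcal/mol in electronic energy above the complex of the two partners at ωB97M-V/def2-TZVP//B3LYP-D3(BJ)/def2-SVP in the gas phase.

How far have the bond changes come there? Judged by how far the bond changes have come at the transition state, 27% on average (under 40% early, over 60% late), the transition state is early; the per cent of the stretch says where it lies on the way, which is another measure. Which of the two new bonds has come further there? At the transition state, C1-H5 is less advanced than C8-B5. And how does C8-B5 stand against the breaking B5-H5? C8-B5 is further along than B5-H5 at the transition state.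

Do the bonds change together or one after the other? Along the path C8-B5 changes before C1-H5. And where on the stretch does each new bond reach its midpoint? C8-B5 is half changed at 44% of the stretch of the path in which the bonds change, and C1-H5 is half changed at 60% of that stretch.

Now turn to C8-B5, C1-H5 and B5-H5 once more. 98% into the stretch of the path in which the bonds change, the electronic energy at B3LYP-D3(BJ)/def2-SVP in the gas phase stands at 30.1 kcal/mol below the complex of the two partners; C8-B5 is 1.55 Å long (bond order 0.94), C1-H5 is 1.11 Å long (0.92), B5-H5 is 2.17 Å long (0.03).

The point at 98% of that stretch is not the path's end: its energy stands 17.1 kcal/mol above the minimum at the product end of the path. The calculation gives a reaction energy of -47.2 kcal/mol in electronic energy between the minima at the two ends of the path at B3LYP-D3(BJ)/def2-SVP in the gas phase.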